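Given the step `C[n:3]1[n:8][n:2][c:9](-c2ccccc2-c2cccc(Cl)c2)[n:4]1>>C[N-:3][N+:4]#[C:9]c1ccccc1-c1cccc(Cl)c1.[N:8]#[N:2]`, which bonds change between which atoms, and what do two kinds of calculation say of its barrier beside the barriers of its class? In the reactant `C[n:3]1[n:8][n:2][c:9](-c2ccccc2-c2cccc(Cl)c2)[n:4]1`, a methyl group sits on N3 and an aryl group sits on C9, and N3 and C9 are the two ring atoms bonded to N4. As drawn, from left to right, this step is a loss of dinitrogen from a 2,5-disubstituted tetrazole to a nitrile imine.

The ring of the reactant has five members, four nitrogen atoms and one carbon atom, in the sequence N3, N8, N2, C9, N4 and back to N3. N3 is bonded to N8 and C9 to N2, and the pair N8 and N2 is the edge of the ring opposite N4. N8, N2 and N4 carry no substituent. The aryl group on C9 is a phenyl ring with a second phenyl ring at its ortho position, and this second ring bears a chlorine atom meta to the link between the two rings. Two ring bonds break: C9-N2 and N3-N8. The ring opens at both places and the pair N8 and N2 leaves as `[N:8]#[N:2]`, in which N8-N2 is a triple bond. The open chain of N3, N4 and C9 stays behind as `C[N-:3][N+:4]#[C:9]c1ccccc1-c1cccc(Cl)c1`, with C9-N4 drawn as a triple bond. In this product C9 bears the aryl group and the triple bond, N4 bears a formal positive charge, and N3 bears the methyl group and a formal negative charge.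

The geometries come from B3LYP-D3(BJ)/def2-SVP; the barriers, electronic energies in the gas phase, count from the reactant at its lowest located minimum. At B3LYP-D3(BJ)/def2-SVP this step's barrier is 41.4 kcal/mol, at B3LYP-D3(BJ)/def2-TZVP 38.7 kcal/mol: a move by -2.7 kcal/mol. Eight of ten of the 171 steps of its class computed alike show a move between -3.8 kcal/mol and -3.1 kcal/mol, with a median of -3.5 kcal/mol: this step lies over the upper end of that span. In eight of ten or more of these steps the class's median, added to the barrier at B3LYP-D3(BJ)/def2-SVP, gave the barrier at B3LYP-D3(BJ)/def2-TZVP to within 0.4 kcal/mol: on a next step of the class computed alike allow for that much. For this step the sum did not come within the allowance: 37.9 kcal/mol, 0.8 kcal/mol from its barrier at B3LYP-D3(BJ)/def2-TZVP; without the median added the miss is 2.7 kcal/mol; this step is itself among the 171 steps counted.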